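The forecaster could see the structures and the list of bonds that change, and it could see no number of the calculation. What, then, does the drawing itself offer? The reaction stands as `C[C@@H:1](O)[C@H:2]1C[C@H:7]1[CH3:3]>>C/[C:1](O)=[CH:2]\C[CH:7]=[CH2:3].[H][H]`. Read atom by atom, C1 carries a hydroxyl group, a methyl group and H1, and it is joined to C2. C2 and C7 belong to a three-membered ring closed by a methylene carbon, and C7 carries the methyl carbon C3, which holds H3. On the right, C1-C2 and C7-C3 are drawn as double bonds, and H1-H3 stands as a molecule of its own. Three bonds break, C1-H1, C2-C7 and C3-H3, and one forms, H1-H3. The reacting atoms C1, H1, H3, C3, C7 and C2 form a ring of six atoms at the transition state. What the drawing leaves open is the height of the barrier, the lengths at the transition state and the look of that structure.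

The forecaster reasoned that C1-H1 and C3-H3 must both be sacrificed to make H1-H3. The forecaster reasoned that the ring bond would be consumed in place of a true pi bond, and that this should push the barrier up. It expected the weak ring bond and the hydroxyl group on C1 to soften the barrier somewhat. The forecaster thought the hydroxyl group would activate H1, and that C1-H1 should be clearly stretched at the transition state. C2-C7 should stretch a long way as the weakest link, and it should stop short of being severed. Bond breaking and bond making should balance, and the transition state should be central.

How high is the barrier, then? Energies are given in electronic energy at M06-2X/def2-TZVP//B3LYP-D3(BJ)/def2-SVP in the gas phase, unless something else is named, and a barrier is counted from the minimum at the reactant end of the path. The overall change carries a reaction energy in electronic energy between the minima at the two ends of the path at M06-2X/def2-TZVP//B3LYP-D3(BJ)/def2-SVP in the gas phase that comes to 30.1 kcal/mol. For the climb itself, with the saddle point and the minima on both sides kept as optimised at B3LYP-D3(BJ)/def2-SVP, the barrier in electronic energy above the minimum at the reactant end of the path in the gas phase comes to 66.5 kcal/mol at B3LYP-D3(BJ)/def2-SVP, 76.2 kcal/mol at ωB97M-V/def2-TZVP and 76.9 kcal/mol at M06-2X/def2-TZVP. The blind forecast of 52.0 kcal/mol for the barrier in electronic energy above the minimum at the reactant end of the path at M06-2X/def2-TZVP//B3LYP-D3(BJ)/def2-SVP in the gas phase lies 24.9 kcal/mol under the calculated value.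

Is the structure at the top a true saddle point? It has a single imaginary frequency of 1096i cm-1.

What has to be known next is the bond that H1 leaves. The optimised structures have C1-H1 measuring 1.11 Å at the reactant end of the path and C1-H1 measuring 1.52 Å at the transition state. The forecast of 1.45 Å for C1-H1 is 0.07 Å shorter than the calculated value and counts as a hit. And the ring bond? The path takes it from C2-C7 measuring 1.52 Å at the reactant end of the path to C2-C7 measuring 2.10 Å at the transition state. The forecast of 1.95 Å for C2-C7 is 0.15 Å shorter than the calculated value and counts as a hit. Two bonds remain to be asked about. On the methyl end the calculation has C3-H3 measuring 1.10 Å at the reactant end of the path and C3-H3 measuring 1.48 Å at the transition state. The new bond appears with H1-H3 measuring 0.96 Å and ends with H1-H3 measuring 0.76 Å at the product end of the path.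

Lengths give one measure, and a sceptic wants a second. By bond order is meant the Wiberg bond order in the IAO basis, by charge the IAO charge, at B3LYP-D3(BJ)/def2-SVP. The bond order of C1-H1 at the transition state, 0.37, and that of C2-C7, 0.40, are about the same, and the bond order of C2-C7 at the transition state, 0.40, and that of C3-H3, 0.40, are about the same. In the same structure one finds C1-C2 with a bond order of 1.40 at the transition state and C7-C3 with a bond order of 1.47.

What moves in the imaginary mode? Of the stretching of the four forming and breaking bonds in the imaginary mode, C3-H3 makes up 35%. In the same mode, of the stretching of the four forming and breaking bonds in the imaginary mode, C1-H1 makes up 33%. For the ring bond, of the stretching of the four forming and breaking bonds in the imaginary mode, C2-C7 makes up 1%. Along the path C1-H1 and C3-H3 change together. And over the whole path? Along the path the bonds change in one stage.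

The last question is how far each bond has come. H1-H3 stands at 49% of its change in bond order at the transition state. C1-H1 stands at 60% of its change in bond order, and C2-C7 stands at 59% of its change in bond order. C3-H3 stands at 58% of its change in bond order. C1-H1, C2-C7 and C3-H3 are about equally far along at the transition state. On average the four forming and breaking bonds stand at 57% of their change in bond order at the transition state. The blind forecast that the transition state would be central holds: the transition state is central.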